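Two methyl ester groups sit on the double bond of `COC(=O)[C:5]1=[C:10](C(=O)OC)[C:2](=[O:6])[C:8](=[O:9])[O:1]1`, one on C5 and one on C10. Next to C10 stands C2, a ring carbon carrying the carbonyl oxygen O6. Next to C5 stands O1, the ring oxygen. Between C2 and O1 lies C8, a second carbonyl carbon, carrying O9 and no other group. The ring has five members: C5, C10, C2, C8 and O1.

The reaction as drawn is `COC(=O)[C:5]1=[C:10](C(=O)OC)[C:2](=[O:6])[C:8](=[O:9])[O:1]1>>COC(=O)[C:5]([C:10](C(=O)OC)=[C:2]=[O:6])=[O:1].[C-:8]#[O+:9]`.

The step drawn here, read from left to right, is a loss of carbon monoxide from a furan-2,3-dione to an alpha-oxoketene.

Which bonds are lost? Two bonds break, O1-C8 and C8-C2, and C8 is an end of each. In the reactant C8 is bonded to C2, O1 and O9; in the product `[C-:8]#[O+:9]` it is bonded to O9 alone. No new bond joins atoms that were apart in the reactant. The ring opens at O1 and at C2, and the piece between them leaves as carbon monoxide.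

What becomes of the bonds that stay? O1-C5 rises to a double bond, and C5 becomes a ketone carbon that still carries its ester group. C10-C5 drops to a single bond. C2-C10 rises to a double bond, and C2, still carrying O6, becomes the central carbon of the ketene unit. C8-O9 rises to the triple bond drawn for carbon monoxide, with a formal negative charge on C8 and a formal positive charge on O9.

What does the open chain keep? The product `COC(=O)[C:5](=[O:1])[C:10](=[C:2]=[O:6])C(=O)OC` holds O1, C5, C10, C2 and O6 in one line, with a ketone at one end and a ketene at the other. C5 is bonded to O1, C10 and an ester carbon on both sides of the arrow, and C10 is bonded to C5, C2 and an ester carbon on both sides. The two ester groups appear unchanged in the drawn product, one on the ketone carbon C5 and one on the ketene carbon C10.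

What share of their change have O1-C8 and C8-C2 made at the saddle point of the path?

At B3LYP-D3(BJ)/def2-SVP in the gas phase: electronic energies, counted from the minimum at the reactant end of the path; a bond's progress is the share made of its change in Wiberg bond order between the path's two ends. 22.8 kcal/mol up to the saddle point, +12.4 kcal/mol from end to end of the path. At the saddle point O1-C8 measures 2.08 Å (bond order 0.24) and C8-C2 measures 2.07 Å (bond order 0.37).

On the mean the two breaking bonds have come 67% of their way at the saddle point; the 158 steps of its class computed alike show a median of 69%, eight of ten between 65% and 74%: this step lies inside that span. Of these steps the half with a reaction energy of +18.8 kcal/mol or under has its saddle points at a median of 67%, the other half at 72%: in this class the bonds have come less far at the saddle points of the less uphill steps; this step is of the less uphill half. From class to class: of the 87 classes computed alike, the third whose median reaction energies are the most downhill (-107.9 kcal/mol to -31.5 kcal/mol) has its classes' saddle points at a median of 27%, the middle third 39%, the third at the uphill end (-9.5 kcal/mol to +39.7 kcal/mol) 51%; this step's class, at +18.8 kcal/mol, is of the last third; for related steps textbooks know this direction, the more downhill the earlier the saddle point, as the Hammond postulate. Of every 100 steps of this step's class 78 have the bond in O1-C8's place further along at the saddle point, 0 the one in C8-C2's place, and in 22 the two are level or no call can be made; in this step O1-C8 is the further along. A next step of this step's class has 5 points to allow for around the class's median: eight of ten or more of its steps keep within that; less far the less uphill that next step is.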